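`N#Cc1ccc([C@@:3]23[CH:10]=[CH:2][C@@H:8]([CH:4]=[CH:1]2)[CH2:5][CH2:11]3)cc1`

Which bonds have to be made and broken, among C3-C11, C8-C5 and C5-C11, in the step `N#Cc1ccc([C@@:3]23[CH:10]=[CH:2][C@@H:8]([CH:4]=[CH:1]2)[CH2:5][CH2:11]3)cc1>>N#Cc1ccc(-[c:3]2[cH:10][cH:2][cH:8][cH:4][cH:1]2)cc1.[CH2:5]=[CH2:11]`, and what sits at the reacting atoms?

The step drawn here, read from left to right, is a retro-Diels-Alder loss of an alkene from a bicyclooctadiene to an arene.

C3-C11 and C8-C5 break, and no new bond joins two atoms that were apart in the reactant. The reactant `N#Cc1ccc([C@:3]23[CH:1]=[CH:4][C@H:8]([CH:2]=[CH:10]2)[CH2:5][CH2:11]3)cc1` is one molecule, a bicyclic core with C3 and C8 as its bridgeheads, spanned by three two-carbon bridges: C10-C2, C4-C1 and C5-C11. C10-C2 and C4-C1 are drawn double, and C5-C11 is drawn single, between two methylene carbons.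

The product side holds two molecules. The smaller, `[CH2:5]=[CH2:11]`, is ethene, made of C5 and C11 alone: once both of its links to the bridgeheads are gone, C5-C11 rises to a double bond. The other, `N#Cc1ccc(-[c:3]2[cH:10][cH:2][cH:8][cH:4][cH:1]2)cc1`, is a biaryl. Its new arene ring is the six-membered ring of C3, C10, C2, C8, C4 and C1, which the reactant already contains. In that ring C3-C10, C3-C1, C2-C8 and C8-C4 gain double-bond character, and C10-C2 and C4-C1 are no longer drawn as localised double bonds.

The two bonds that break are unlike at one end. C3 carries a phenyl ring with a cyano group para to C3, and it has no hydrogen, whereas C8 carries one hydrogen. C5 and C11 carry two hydrogens each. C3 and C8 each go from four bonded neighbours to three.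

The level is B3LYP-D3(BJ)/def2-SVP in the gas phase, for geometries and harmonic frequencies too; both reaction energies are differences between the separate, relaxed molecules of the two sides, product side less reactant side; the class is one in which one molecule becomes two; 298.15 K, every species an ideal gas at 1 atm.

A correction of -15.8 kcal/mol leads from this step's reaction energy of -7.1 kcal/mol in electronic energy to -22.9 kcal/mol in free energy.

One molecule ends as two, so vibration has turned into free motion: the entropy term alone comes to -13.2 kcal/mol; beside the entropy term stands -2.6 kcal/mol of zero-point energy and thermal enthalpy.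

Whatever the class, over 8,144 computed steps in which one molecule becomes two, the largest with 24 non-hydrogen atoms, the correction has a median of -15.1 kcal/mol, and four in five lie between -17.1 kcal/mol and -13.3 kcal/mol; where no class is known, take 15.1 kcal/mol off the electronic reaction energy and keep a margin of 2.0 kcal/mol. The margin is too narrow for some kinds of splitting, though, which take off about 18 kcal/mol.

In this one class 149 steps are counted: median correction -16.5 kcal/mol, four fifths of them between -17.0 kcal/mol and -15.8 kcal/mol; this step's own correction lies at the upper end of that range.

The class's rule gives a further step's reaction energy in free energy as its electronic reaction energy less 16.5 kcal/mol, give or take 0.7 kcal/mol, that range's farthest reach from its median; neither margin says how accurate a reaction energy is at this level: each measures the spread of the correction.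

For this step the coarser estimate is -22.2 kcal/mol, the computed value -22.9 kcal/mol: 0.7 kcal/mol away, inside the coarser rule's margin of 2.0 kcal/mol.

The class's rule on this step: -7.1 kcal/mol less 16.5 kcal/mol gives -23.6 kcal/mol, 0.7 kcal/mol from the computed -22.9 kcal/mol, inside the class's margin of 0.7 kcal/mol; of the two rules neither lands nearer.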